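Every bond and every ring stays in place across this step, and start and end share the drawing `[c:1]1(C(=O)Nc2ccccc2)n[n:5][n:11](-[c:8]2[c:10]3c(nc[cH:7]2)cc(Cl)c[cH:2]3)[c:3]1-[c:9]1[cH:6]cccc1`. A neural network potential named OrbMol v2 produced both geometries and energies. The drawing holds a triazole ring whose N11 is bonded to C8 of a quinoline ring system, and the benzo ring of that quinoline carries a chlorine atom. H7 sits on C7, and H2 sits on the benzo carbon bonded to C10. C3 of the triazole carries a phenyl ring through C3-C9. C1, bonded to C3, carries a carboxamide whose nitrogen bears a further phenyl ring, and this group stands away from N11-C8. What happens here is a rotation about the bond that joins two aromatic rings, through the plane. Of the four atoms beside the axis, C10 belongs to a fused ring, C7 bears a hydrogen, C3 bears an aryl ring and N5 is bare. The drawing leaves several questions open. Which atoms meet as the quinoline sweeps through the triazole plane? What does the phenyl ring on C3 do meanwhile? How far does the twist run? Do the axis bond and the angle at N11 respond to the passage? How much energy does the passage demand, and are the two ends level? Going through the plane brings C3 past C7 and N5 past C10. The group joined through C3-C9 turns as well. The twist about N11-C8 goes from about 65° at the outset to 0° at the top and to about 65° at the finish, and the torsion angle C3-N11-C8-C10 is 180° at the top. The potential stands in for ωB97M-V with def2-TZVPD. N11-C8 passes from 1.43 Å through 1.44 Å at the top to 1.43 Å, while the angle N5-N11-C8 keeps the value 120° from start to end. At the top, where C3 meets C7, C9···H7 is down to 2.22 Å, and at the top, where N5 meets C10, N5···H2 is down to 2.10 Å. The scale is gas-phase electronic energy, from the first minimum. The turn passes through a saddle point 8.6 kcal/mol above the start. The barrier comes from one starting conformer. End minus start comes to 0.0 kcal/mol, and the two count as level. The passage with C3 facing C10 was not computed.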